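Can you tell me which nitrogen of this azide bonds to which carbon of the cyclopropene, and how the two possible pairings compare?

Let us begin with the drawings. The azide is `Fc1c(F)c(F)c([N:3]=[N+:4]=[N-:5])c(F)c1F`. N3 carries the pentafluorophenyl ring, N4 sits between N3 and N5, and N5 is the terminal nitrogen with no substituent on it. The alkene is `C[C:1]1=[CH:2]C1`, a three-membered ring with a double bond between C1 and C2. C1 bears the methyl group and C2 bears a single hydrogen.

Each end of the azide can reach each end of the double bond, and that gives you the fork. One pairing is drawn as `Fc1c(F)c(F)c([N:3]=[N+:4]=[N-:5])c(F)c1F.C[C:1]1=[CH:2]C1>>C[C@@:1]12C[C@@H:2]1[N:3](c1c(F)c(F)c(F)c(F)c1F)[N:4]=[N:5]2`. Here N3-C2 forms and N5-C1 forms, and this is the methyl-bearing carbon at terminal nitrogen path. The other pairing is drawn as `Fc1c(F)c(F)c([N:3]=[N+:4]=[N-:5])c(F)c1F.C[C:1]1=[CH:2]C1>>C[C@:1]12C[C@H:2]1[N:5]=[N:4][N:3]2c1c(F)c(F)c(F)c(F)c1F`. Here N3-C1 forms and N5-C2 forms, and this is the methyl-bearing carbon at substituted nitrogen path. In both drawn products the three nitrogens, C1 and C2 make a ring of five atoms fused to the three-membered ring, and C1-C2 and N3-N4 each drop to a single bond.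

What would one expect from these structures alone? The forecaster reasoned that the pentafluorophenyl ring would drain electron density from the azide and lower its empty orbital. It reasoned that the filled orbital of the alkene would dominate the interaction. The forecaster expected the largest lobe of the empty orbital on N5, and it thought that N3 would be shielded by the ring. It argued that the methyl group would push electron density toward C2, which would make C2 the more nucleophilic end. The best match should then be C2 with N5, and C1 should then pair with N3. The forecaster judged that this electronic preference would outweigh the penalty of placing the methyl group near the ring. The forecaster expected that the methyl-bearing carbon at substituted nitrogen path would have the lower barrier.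

Unless the sentence names something else, read every energy as electronic energy at ωB97M-V/def2-TZVP on geometries from B3LYP-D3(BJ)/def2-SVP in the gas phase and every barrier as measured from the separated molecules.

Now the barriers. The blind forecast that the methyl-bearing carbon at substituted nitrogen path would have the lower barrier does not hold: the barrier in electronic energy above the separated molecules at ωB97M-V/def2-TZVP//B3LYP-D3(BJ)/def2-SVP in the gas phase on the methyl-bearing carbon at terminal nitrogen path, 13.1 kcal/mol, and that on the methyl-bearing carbon at substituted nitrogen path, 12.8 kcal/mol, are about the same.

Let us look inside the two transition states. By bond order is meant the Wiberg bond order in the IAO basis, by charge the IAO charge, at B3LYP-D3(BJ)/def2-SVP. Both saddle points hold the reacting atoms in a ring of five atoms. The transition state is early in both paths.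

Take the pairing with the methyl-bearing carbon at the terminal nitrogen, and follow its two new bonds. N3-C2 has covered 23% of the way to its product bond order at the transition state of the methyl-bearing carbon at terminal nitrogen path, and N5-C1 has covered 25% of the way to its product bond order.

Now put the same question to the two new bonds of the rival pairing. N3-C1 has covered 20% of the way to its product bond order at the transition state of the methyl-bearing carbon at substituted nitrogen path, and N5-C2 has covered 28% of the way to its product bond order.

Set the two barriers side by side once more. The barrier in electronic energy above the separated molecules at ωB97M-V/def2-TZVP//B3LYP-D3(BJ)/def2-SVP in the gas phase of the methyl-bearing carbon at substituted nitrogen path and that of the methyl-bearing carbon at terminal nitrogen path lie 0.3 kcal/mol apart, which counts as about the same. The methyl-bearing carbon at substituted nitrogen path and the methyl-bearing carbon at terminal nitrogen path lie too close to name a winner.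

What about the electrons at the two saddle points? Read the charges atom by atom, and keep in mind which carbon is bonding to which nitrogen. Where N3-C2 forms, the atoms carry a charge of -0.19 e on N3 at the transition state of the methyl-bearing carbon at terminal nitrogen path, a charge of -0.13 e on C2 and a charge of 0.02 e on C1. Where N3-C1 forms, they carry a charge of -0.21 e on N3 at the transition state of the methyl-bearing carbon at substituted nitrogen path, a charge of 0.07 e on C1 and a charge of -0.17 e on C2. The terminal nitrogen comes next. The charge on N5 at the transition state of the methyl-bearing carbon at terminal nitrogen path, -0.13 e, and that at the transition state of the methyl-bearing carbon at substituted nitrogen path, -0.12 e, are about the same.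

Then go to the far end of each path. Both products keep the pentafluorophenyl ring on N3 and the methyl group on C1, and they differ in which carbon is joined to N3. The reaction energy in electronic energy between the separate, relaxed molecules of the two sides at ωB97M-V/def2-TZVP//B3LYP-D3(BJ)/def2-SVP in the gas phase on the methyl-bearing carbon at terminal nitrogen path, -55.2 kcal/mol, and that on the methyl-bearing carbon at substituted nitrogen path, -55.7 kcal/mol, are about the same.

One last pair of barriers remains for you to compare with the pair we began from. The barrier in electronic energy above the separated molecules at B3LYP-D3(BJ)/def2-SVP in the gas phase on the methyl-bearing carbon at terminal nitrogen path, 7.6 kcal/mol, and that on the methyl-bearing carbon at substituted nitrogen path, 6.9 kcal/mol, are about the same.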